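The question is which bonds change between the labelled atoms in the step `COC(=O)[C:1]1=[C:8](c2ccoc2)[N:9](C)[C:3](=[O:6])[C:5]1=[O:4]>>COC(=O)[C:1](/[C:8](c1ccoc1)=[N:9]/C)=[C:5]=[O:4].[C-:3]#[O+:6]`, and what barrier that step has.

C1 bears a methyl ester group. C8 bears a furan ring, joined through a carbon that is not bonded to the ring oxygen. N9 bears a methyl group. C3 and C5 are carbonyl carbons bonded to each other, with O6 on C3 and O4 on C5. The ring of the reactant `COC(=O)[C:1]1=[C:8](c2ccoc2)[N:9](C)[C:3](=[O:6])[C:5]1=[O:4]` has five atoms, in the sequence C1, C8, N9, C3, C5, and its one ring double bond joins C1 and C8. C3 and N9 form an amide link within that ring, and C5 is a ketone carbon standing between C3 and C1.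

The step drawn here, read from left to right, is a loss of carbon monoxide from a pyrrole-2,3-dione to an imidoylketene.

Two ring bonds break: N9-C3 and C3-C5. Both end at C3, so the ring opens and C3 is lost from the chain with O6 still attached. C3 is bonded to N9, C5 and O6 in the reactant and to O6 alone in `[C-:3]#[O+:6]`, where C3-O6 rises to a triple bond, with a formal negative charge on C3 and a formal positive charge on O6. In the open chain `C/[N:9]=[C:8](/[C:1](=[C:5]=[O:4])C(=O)OC)c1ccoc1`, N9-C8 rises to a double bond, C1-C8 drops to a single bond and C5-C1 rises to a double bond. C8 and N9 are now an imine carbon and nitrogen, and C1, C5 and O4 are a ketene unit. C8 keeps its furan ring, N9 its methyl group and C1 its ester group, and none of these three groups has a bond that changes as drawn.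

Counted from the reactant at its lowest located minimum: electronic energies, gas phase, geometries from B3LYP-D3(BJ)/def2-SVP throughout.

Between B3LYP-D3(BJ)/def2-SVP and B3LYP-D3(BJ)/def2-TZVP this step's barrier moves by -5.6 kcal/mol: from 48.5 kcal/mol to 42.9 kcal/mol.

For that change the class's median is -5.1 kcal/mol over 125 steps computed alike; eight of ten lie between -5.6 kcal/mol and -4.6 kcal/mol; this step lies at the lower edge of that span.

The barrier at B3LYP-D3(BJ)/def2-SVP with the class's median added came within 0.5 kcal/mol of the barrier at B3LYP-D3(BJ)/def2-TZVP in eight of ten or more of these steps: allow for as much on a next step of the class.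

This step's own sum, 43.4 kcal/mol, misses its barrier at B3LYP-D3(BJ)/def2-TZVP by 0.5 kcal/mol: within the allowance; with nothing added the two barriers lie 5.6 kcal/mol apart; this step is one of the 125 steps counted.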